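What happens to this ring when it loses carbon dioxide, and how far along its path does the saddle point lie?

Let us begin at the reactant end of the path, before any bond has started to change. The step as drawn is `C[C@H:5]1[CH:8]=[C:1](Cl)[CH2:9][C:2](=O)[O:6]1>>C/[CH:5]=[CH:8]\[C:1](Cl)=[CH2:9].O=[C:2]=[O:6]`. As drawn, from left to right, this step is a retro-hetero-Diels-Alder loss of carbon dioxide from a 3,6-dihydro-2-pyranone to a diene.

Take the reactant, `C[C@H:5]1[CH:8]=[C:1](Cl)[CH2:9][C:2](=O)[O:6]1`, and walk round its ring of six atoms: C5, C8, C1, C9, C2, O6, and back to C5. C5 carries a methyl group and one hydrogen, and it is the one stereocentre of the molecule. It is joined to the ring oxygen O6 on one side and to C8 on the other. C8 carries one hydrogen and is doubly bonded to C1. C1 carries the chlorine atom. C9 is a methylene group standing between C1 and C2. C2 is a carbonyl carbon, doubly bonded to an oxygen outside the ring and singly bonded to O6, so C2 and O6 are part of an ester group built into the ring.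

Now look at the right-hand side. There are two products: the open-chain diene `[CH2:9]=[C:1](Cl)/[CH:8]=[CH:5]\C` and carbon dioxide, `O=[C:2]=[O:6]`. Two bonds of the ring break, C9-C2 and C5-O6, and these two cuts split the ring into two pieces. No new link between separate atoms appears anywhere in the step; the remaining changes are in bonds that already exist. C9-C1 rises to a double bond. C8-C5 rises to a double bond. C1-C8 drops to a single bond. O6-C2 rises to a double bond.

Follow the atoms to see where each one ends up. C2 leaves with O6 and its carbonyl oxygen, and those three atoms are the carbon dioxide. The four carbons C9, C1, C8 and C5 stay joined as the chain of the diene. In that chain C9 is a methylene end, C1 still bears the chlorine atom, and C5 still bears the methyl group. As drawn, the methyl group and C1 stand cis across C8-C5. So the chlorine atom sits on a carbon next to C9, one of the two atoms that part, and the methyl group sits directly on C5, one of the other pair.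

At B3LYP-D3(BJ)/def2-SVP in the gas phase: electronic energies, counted from the minimum at the reactant end of the path; a bond's progress is the share made of its change in Wiberg bond order between the path's two ends. The step has a barrier of 41.9 kcal/mol and a reaction energy of +1.0 kcal/mol. At the saddle point C9-C2 measures 1.76 Å (bond order 0.62) and C5-O6 measures 2.25 Å (bond order 0.23). At the saddle point the two breaking bonds have come 55% of their way on the mean; its class, 409 steps computed alike, has a median of 53%, with eight of ten from 50% to 56%: this step lies at the upper edge of that span, within a point of its end. Up to a reaction energy of -0.4 kcal/mol, their median, these steps make up the half with the lower reaction energies, with saddle points at a median of 53%; the other half at 54%: within a point of each other: in this class the two halves do not part; this step is of the half with the higher reaction energies. Beside two other classes computed alike, from the most downhill on, each with its median reaction energy and the median of how far the bonds have come at its saddle points: a 1,3-dipolar cycloaddition of a nitrile imine to an alkyne, 149 steps: -107.9 kcal/mol, 15%; a [2+2] cycloaddition of two ketenes to a cyclobutane-1,3-dione, 68 steps: -27.8 kcal/mol, 39%; this step's class, 409 steps: -0.4 kcal/mol, 53%. In 0 of every 100 steps of this step's class the bond that stands in C9-C2's place is further along at the saddle point than the one in C5-O6's, in 100 the other way round; in 0 the two are level or no call can be made; in this step C5-O6 is the further along. A next step of this step's class has 3 points to allow for around the class's median: eight of ten or more of its steps keep within that.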